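The question is which bonds change in the step `c1(Cl)cc(Cl)c([c:9]c1S(N)(=O)=O)N(C[CH:6]=[CH2:4])C(Nc1ccc(Cl)cc1)=O>>Clc1cc(Cl)c([c:9]2c1N(C[C@@H:6]2[CH2:4])C(Nc1ccc(Cl)cc1)=O)S(N)(=O)=O`, how long they are at the transition state, and how high the barrier is.

The reacting atom C9 is a carbon of the chlorinated benzene ring, drawn as a radical centre that bears no hydrogen. One ring neighbour of C9 bears the sulfonamide group, and the other bears a nitrogen. The ring also carries two chlorine atoms, neither of them next to C9. That nitrogen holds the urea carbonyl, whose second nitrogen bears a chlorophenyl ring, and it holds the allyl group. In the allyl group, C6 is the inner alkene carbon, one methylene away from the nitrogen, and C4 is the terminal methylene.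

Between the drawn structures, C6-C9 forms and C4-C6 becomes single. A new ring runs through C9, C6, the methylene, the nitrogen and the ring carbon that bears it. In the product, C4 is a radical methylene end on C6. The drawing shows a five-membered ring closure by an aryl radical on an allyl group.

What length does C6-C9 have at the saddle point, and what length does C4-C6 have there? The alkene shows C4-C6 of length 1.33 Å at the reactant end of the path. The calculation finds C6-C9 measuring 2.30 Å at the saddle point, with a C4-C6 separation of 1.35 Å at the saddle point. The closed ring shows a C6-C9 separation of 1.53 Å at the end of the path and C4-C6 measuring 1.49 Å at the product end.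

For the energies, the zero is the path's first minimum, in gas-phase free energy (298 K and 1 atm, Grimme's treatment of low modes). Both geometries and energies come from OrbMol v2, a neural network potential. How high is the step, and where does it finish? The calculation gives the step a 1.6 kcal/mol barrier. Its balance is a reaction energy of -29.2 kcal/mol from start to end of the path. One starting conformer lies behind the barrier. The potential imitates ωB97M-V in def2-TZVPD.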